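`O=c1o[cH:2][cH:6][cH:8][cH:3]1.COC[CH:7]=[CH2:1]`

The bonds to make are C3-C1 and C2-C7, and no bond is drawn as breaking outright: `O=c1o[cH:2][cH:6][cH:8][cH:3]1.COC[CH:7]=[CH2:1]>>COC[C@H:7]1[C@H:2]2OC(=O)[C@H:3]([CH:8]=[CH:6]2)[CH2:1]1`.

The step drawn here, read from left to right, is a Diels-Alder reaction of a 2-pyrone with an alkene.

What does each molecule bring to those two bonds? The pyrone `O=c1[cH:3][cH:8][cH:6][cH:2]o1` is a six-membered ring of five carbons and one oxygen, and one of the carbons is a carbonyl carbon. C2 is bonded to the ring oxygen and C3 to the carbonyl carbon, and each carries one hydrogen. C6 and C8 lie between them, with one hydrogen each. The alkene `[CH2:1]=[CH:7]COC` has a methylene end, C1, and a second carbon, C7, which carries one hydrogen and a methoxymethyl group.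

What becomes of the double bonds? C6-C2, C3-C8 and C1-C7 each drop to a single bond, and C8-C6 rises to a double bond.

What is new in the product `COC[C@@H:7]1[CH2:1][C@H:3]2[CH:8]=[CH:6][C@@H:2]1OC2=O`? A six-membered carbocycle closes through C2, C6, C8, C3, C1 and C7, and the oxygen and carbonyl carbon of the lactone now bridge C2 and C3. C2 now bears the ring oxygen, C6, C7 and one hydrogen. C3 bears the carbonyl carbon, C8, C1 and one hydrogen.

One level throughout, B3LYP-D3(BJ)/def2-SVP, geometries and harmonic frequencies included; 298.15 K, ideal gases at 1 atm each; in this class two molecules meet at the saddle point; each barrier is taken from the separated molecules.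

The Gibbs free energy of activation is the electronic barrier plus the changes in zero-point energy and thermal enthalpy, plus the entropy term, which is minus the temperature times the change in entropy.

+15.1 kcal/mol: that is the correction of this step, whose barrier is 14.2 kcal/mol in electronic energy and 29.3 kcal/mol in free energy.

Taken alone the entropy term amounts to +14.2 kcal/mol; joining two freely moving molecules into one unit at the saddle point trades translation and rotation for vibration.

In the 180 steps counted for this class the median correction is +15.5 kcal/mol, four in five from +14.8 kcal/mol to +16.3 kcal/mol; this step's correction lies inside that range.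

On a further step of the class add 15.5 kcal/mol to the electronic barrier and keep a margin of 0.8 kcal/mol: that held in at least four of five counted steps.

The rule's answer for this step is 29.7 kcal/mol, the calculated barrier 29.3 kcal/mol; they part by 0.4 kcal/mol: inside the margin.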